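What sits on and next to the reacting atoms can be read straight off the drawing: `COC(=O)[C:5]1=[C:4](C(F)(F)F)[C@H:1]2[O:11][C:6](=O)[C@:3]1(Cl)[CH:10]=[CH:8]2>>O=[C:6]=[O:11].COC(=O)[c:5]1[c:3](Cl)[cH:10][cH:8][cH:1][c:4]1C(F)(F)F`.

Which atoms carry what? The molecule on the left has two bridgehead carbons, C1 and C3. C1 bears one hydrogen and the ring oxygen O11. C3 bears a chlorine atom and the carbonyl carbon C6, and it carries no hydrogen. Next to C3 stands C5, which carries the methyl ester group. Next to C1 stands C4, which carries the trifluoromethyl group. C5 and C4 are joined by a double bond, so C5-C4 is fully substituted. The other carbon-carbon double bond, C10-C8, has one hydrogen on each of its carbons.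

The step drawn here, read from left to right, is a retro-Diels-Alder loss of carbon dioxide from the bicyclic adduct of a 2-pyrone and an alkyne.

What links the two bridgeheads? Three bridges of two atoms each run from C3 to C1: one through C5 and C4, one through C10 and C8, and one through C6 and O11. C6 also holds a doubly bonded oxygen, so the bridge through C6 and O11 is a cyclic ester.

Which bonds break, and what leaves? C3-C6 breaks and C1-O11 breaks. No bond forms between atoms that were apart on the left. The ester bridge leaves as carbon dioxide, `O=[C:6]=[O:11]`. O11-C6 rises to a double bond.

What becomes of the remaining carbons? C1, C4, C5, C3, C10 and C8 already form a ring of six carbons on the left, and they stay joined in that sequence. On the right that ring is the benzene ring of `COC(=O)[c:5]1[c:3](Cl)[cH:10][cH:8][cH:1][c:4]1C(F)(F)F`. C3-C5, C3-C10, C1-C4 and C8-C1 are drawn single on the left, and each gains double-bond character. C5-C4 and C10-C8 are drawn double on the left and are ring bonds of the benzene on the right.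

Where do the groups end up? Each stays on the carbon that carried it. The chlorine atom is on C3, the methyl ester group on C5 and the trifluoromethyl group on C4, so these three groups occupy neighbouring ring carbons, with the ester group between the other two. C10, C8 and C1 each keep one hydrogen.

How far a bond has come means the share that it has made of its change in Wiberg bond order between the path's two ends; energies are electronic, at B3LYP-D3(BJ)/def2-SVP, in the gas phase, counted from the minimum at the reactant end of the path. The step has a barrier of 14.5 kcal/mol and a reaction energy of -57.5 kcal/mol. The saddle point in numbers: C3-C6 1.86 Å (bond order 0.54) and C1-O11 1.85 Å (bond order 0.49). 41%: so far, on the mean, the two breaking bonds have come at the saddle point; over 372 steps of the class, computed alike, the median is 39%, and the middle eight tenths run from 36% to 41%: this step lies at the upper edge of that span, within a point of its end. Halved at the median of their reaction energies, -53.4 kcal/mol, these steps show a median of 39% at the saddle points of the more downhill half and of 39% in the other half: within a point of each other: in this class the two halves do not part; this step is of the more downhill half. Its class beside two others computed alike, in the order of their median reaction energies; each gives that median and the median of how far the bonds have come at the saddle points: this step's class, 372 steps: -53.4 kcal/mol, 39%; a [4+2] cycloaddition of an alpha-oxoketene with a carbonyl compound to a 1,3-dioxin-4-one, 179 steps: -23.6 kcal/mol, 23%; a 1,3-dipolar cycloaddition of nitrous oxide to an alkene, 79 steps: +0.9 kcal/mol, 42%. In 0 of every 100 steps of this step's class the bond that stands in C3-C6's place is further along at the saddle point than the one in C1-O11's, in 83 the other way round; in 17 the two are level or no call can be made; for this step no call can be made. Within 3 points of the median of this step's class: there lie eight of ten or more of its steps, and so much a next step of the class has to allow for. At the more reliable ωB97M-V/def2-TZVP the median reaction energy for the 1,3-dipolar cycloaddition of nitrous oxide to an alkene would be about -5 kcal/mol in place of +0.9 kcal/mol, so over half of the steps counted for it are downhill, not uphill.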